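In `CC(C)/[CH:4]=[S+:9]/[O-:3].C/[CH:7]=[CH:8]\CC#N>>CC(C)[C@H:4]1[S:9][O:3][C@H:7](C)[C@@H:8]1CC#N` I have to make two bonds, C4-C8 and O3-C7. Nothing breaks outright. C4-S9 drops to a single bond. C8-C7 drops to a single bond. The step drawn here, read from left to right, is a 1,3-dipolar cycloaddition of a sulfine (a thiocarbonyl oxide) to an alkene. This sulfine has two forms, and this step starts from the one with the larger group on carbon across from the oxygen; its barrier and reaction energy count from that form alone.

I sort the molecules now: partner A is `CC(C)/[CH:4]=[S+:9]/[O-:3]`, which bears O3, C4 and S9, and partner B is `C/[CH:7]=[CH:8]\CC#N`, which bears C7 and C8. Next, the groups. C4 carries an isopropyl group and a hydrogen. C7 carries a methyl group. C8 carries a cyanomethyl group. The product is a five-membered ring with sulfur and oxygen side by side.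

Three questions stand open for me. How long are the new bonds at the saddle point? How far has each come? Which partner hands electrons to which?

I take the geometry now. At the saddle point the reacting atoms form a ring of five atoms, and the arrangement is exo, with methyl as the reference group. The optimised structure has 2.25 Å for C4-C8 and 2.17 Å for O3-C7 at the transition state. The product end has C4-C8 at 1.55 Å at the product end of the path and O3-C7 at 1.42 Å.

Now I need bond orders. By bond order is meant the Wiberg bond order in the IAO basis, by charge the IAO charge, at B3LYP-D3(BJ)/def2-SVP. The saddle point carries a bond order of 0.37 for C4-C8 at the transition state and a bond order of 0.30 for O3-C7. How far is that along the way? C4-C8 has made 37% of its change in bond order, and O3-C7 has made 32% of its change in bond order. I check three more bonds and find a bond order of 1.33 for C4-S9, a bond order of 1.50 for C8-C7 and a bond order of 1.14 for S9-O3.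

On to the electrons. Which pairing of frontier orbitals has the narrower gap? The gap from the HOMO of partner B to the LUMO of partner A at B3LYP-D3(BJ)/def2-SVP, 5.5 eV, is smaller than the gap from the HOMO of partner A to the LUMO of partner B at B3LYP-D3(BJ)/def2-SVP, 6.4 eV. Where does charge go at the saddle point? Partner B has given up 0.08 e of charge at the transition state, and partner A has taken up 0.08 e of charge at the transition state.

I place the saddle point on the path. The saddle point is early, and the path runs in one stage.

Only the energies remain. Unless something else is named, barriers are counted from the separated molecules and given in enthalpy, in the gas phase, at ωB97M-V/def2-TZVP//B3LYP-D3(BJ)/def2-SVP. How high is the climb? The calculation gives a barrier of 19.9 kcal/mol at ωB97M-V/def2-TZVP//B3LYP-D3(BJ)/def2-SVP in the gas phase, in enthalpy, above the separated molecules. Where does the step end? It ends at a reaction energy of -34.3 kcal/mol at ωB97M-V/def2-TZVP//B3LYP-D3(BJ)/def2-SVP in the gas phase, in enthalpy, between the separate, relaxed molecules of the two sides.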